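`Clc1ccc([C@H:1]2[CH:7]=[CH:3][S:8]2)cc1`

What becomes of S8-C1, C7-C1, C3-C7 and S8-C3 in `Clc1ccc([C@H:1]2[CH:7]=[CH:3][S:8]2)cc1>>Clc1ccc(/[CH:1]=[CH:7]/[CH:3]=[S:8])cc1`?

The step drawn here, read from left to right, is a four-electron ring opening of a 2H-thiete.

Start with the bond that has to go: S8-C1 breaks. No two atoms that stand unbonded on the left are joined on the right, so no link between new partners has to be made. The reactant, `Clc1ccc([C@H:1]2[CH:7]=[CH:3][S:8]2)cc1`, is a neutral four-membered ring of C1, C7, C3 and S8, with its double bond between C7 and C3. The product, `[S:8]=[CH:3]/[CH:7]=[CH:1]/c1ccc(Cl)cc1`, is a neutral open chain ending in a thioaldehyde group, with S8 as its terminal atom. C7-C1 rises to a double bond. C3-C7 drops to a single bond. S8-C3 rises to a double bond.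

Now look at what sits at the reacting atoms. C1 carries a para-chlorophenyl group and one hydrogen, and on the left it is a stereocentre drawn with a defined configuration. On the right C1 is a doubly bonded carbon and that stereocentre is gone. C7 and C3 carry one hydrogen each. S8 carries no substituent on either side. The double bond C7-C1 is drawn trans, with the para-chlorophenyl group on C1 and the atom C3 on C7 across from each other.

Everything here is at B3LYP-D3(BJ)/def2-SVP in the gas phase, the geometries and harmonic frequencies too; both reaction energies are taken between the reactant and the product, each at its lowest located minimum, the reactant side's energy being taken off the product side's; the class is one in which one molecule becomes another; 298.15 K, every species an ideal gas at 1 atm. In electronic energy the reaction energy is -14.6 kcal/mol, in free energy -15.0 kcal/mol: this step's correction comes to -0.4 kcal/mol. The number of molecules stays the same, so translation and nearly all rotation carry over: the entropy term alone comes to -0.9 kcal/mol; the rest of the correction, +0.5 kcal/mol, is zero-point energy and thermal enthalpy. Taking every class together, over 14,077 computed steps in which one molecule becomes another, none larger than 26 non-hydrogen atoms, the corrections have their median at 0.0 kcal/mol; -1.7 kcal/mol to +2.8 kcal/mol holds four in five; for any such step of a class not counted here the electronic reaction energy stands as the estimate; margin 2.8 kcal/mol. In this class by itself 52 steps are counted: a median correction of -0.9 kcal/mol, with four in five from -1.5 kcal/mol to -0.2 kcal/mol; this step lies inside that range. To estimate the reaction energy in free energy of a further step of this class, take 0.9 kcal/mol off its electronic reaction energy and allow 0.7 kcal/mol, that range's farthest reach from its median; a margin here is on the correction alone, not on the reaction energy's own accuracy. This step by the coarser rule: -14.6 kcal/mol unchanged, against -15.0 kcal/mol from the calculation, a gap of 0.4 kcal/mol, inside that rule's margin of 2.8 kcal/mol. By the class's rule the estimate is -14.6 kcal/mol less 0.9 kcal/mol, or -15.5 kcal/mol: a gap of 0.5 kcal/mol to the computed -15.0 kcal/mol, inside that rule's margin of 0.7 kcal/mol; here the coarser rule comes nearer. With the geometries unchanged, a better level, ωB97M-V/def2-TZVP, gives this step an electronic reaction energy of -6.8 kcal/mol.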